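Which bonds change in the step `[BH3-:1][NH3+:6].CC(C)[C:5](C)=[O:9]>>[BH2:1][NH2:6].CC(C)[C@@H:5](C)[OH:9]`, and how high is its barrier?

Two molecules stand on the left. In `[BH3-:1][NH3+:6]`, boron B1 bears three hydrogens, H1 among them, and a formal negative charge; it is bonded to nitrogen N6, which bears three hydrogens, H6 among them, and a formal positive charge. In `C[C:5](=[O:9])C(C)C`, the carbonyl carbon C5 is double bonded to oxygen O9 and carries a methyl group and an isopropyl group. The isopropyl group is attached through its central carbon, and neither alkyl group takes part in any bond change.

As drawn, from left to right, this step is a transfer of two hydrogens from an amine borane to a carbonyl group.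

H1 starts on boron and ends on carbon: B1-H1 breaks and H1-C5 forms. H6 starts on nitrogen and ends on oxygen: H6-N6 breaks and H6-O9 forms. Two bonds therefore form and two break, all in the same step as drawn. Between the carbonyl atoms, C5-O9 drops to a single bond.

In the alcohol `CC(C)[C@@H:5](C)[OH:9]`, C5 now bears the former H1, the hydroxyl oxygen O9, the methyl group and the isopropyl group. These are four different substituents, and the drawing fixes the configuration at this carbon. In `[BH2:1][NH2:6]`, B1 and N6 remain bonded to each other, each bears two hydrogens, and the formal charges are gone.

Counted from the complex of the two partners: electronic energies, gas phase, geometries from B3LYP-D3(BJ)/def2-SVP throughout. The two molecules first bind to a complex that lies 13.4 kcal/mol below them at B3LYP-D3(BJ)/def2-SVP; from the separated molecules the saddle point stands at 0.1 kcal/mol: the barriers here count from the complex, where the climb starts. Keep basis-set superposition in mind: with a double-zeta basis, partners that sit close use each other's basis functions, so the complex and the saddle point both come out a few kcal/mol too low relative to the separated molecules. From B3LYP-D3(BJ)/def2-SVP to ωB97M-V/def2-TZVP this step's barrier goes from 13.5 kcal/mol to 16.7 kcal/mol: by +3.2 kcal/mol. In its class, 155 steps computed alike, the same change comes to +3.4 kcal/mol in the median and to between +2.4 kcal/mol and +4.3 kcal/mol in eight of ten: this step lies inside that span. The barrier at B3LYP-D3(BJ)/def2-SVP with the class's median added came within 1.0 kcal/mol of the barrier at ωB97M-V/def2-TZVP in eight of ten or more of these steps: allow for as much on a next step of the class. For this step too the sum came within the allowance: 16.9 kcal/mol, 0.2 kcal/mol from its barrier at ωB97M-V/def2-TZVP; with nothing added the two barriers lie 3.2 kcal/mol apart; this step is one of the 155 steps counted.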